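How high is the barrier for `c1cc(ccc1F)C(CCCN1CC[C:9](c2cc(cc(c2)Cl)Cl)([CH2:7]C1)[O:5][C:2](C)=[O:6])=O>>C[C:2](=[O:5])[OH:6].C1[C:9](c2cc(cc(c2)Cl)Cl)=[CH:7]CN(C1)CCCC(=O)c1ccc(F)cc1`, and where does H7 sit at the saddle point?

The forecaster pictured O6 reaching back to take H7 from C7. As drawn, the step is a loss of acetic acid from an acetate. Read the structures slowly, atom by atom. O5 ties the acetate to C9, and C9 also carries the aryl ring with its two chlorines. C7 is the ring neighbour of C9 and bears H7. As drawn, O6-H7 forms while O5-C9 and C7-H7 break. C2-O6 drops to a single bond, C2-O5 becomes double, and C9-C7 becomes double.

The forecaster reasoned that O5-C9 should break well ahead of the proton transfer. The forecaster pictured a transition state resembling an ion pair, with substantial cationic character at C9. The forecaster thought that a tertiary, benzylic C9 should lower the barrier. The forecaster argued that the two meta chlorines should limit that help because they should withdraw electron density. The ring nitrogen was thought to add a small further penalty. The forecaster judged that the benzylic help should be offset by the chlorines.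

The forecaster expected H7 to be in mid-flight between C7 and O6. The forecaster reasoned that cationic character should acidify the hydrogen on C7 and that the carbonyl oxygen should be quite basic. The transfer should therefore be fairly advanced, with C7-H7 slightly the longer of the two distances.

Now the calculation. OrbMol v2 (a neural network potential) yielded both geometries and energies. The potential approximates ωB97M-V in def2-TZVPD. Electronic energies were corrected by a small network trained on similar steps at the potential's target DFT level. Here is the convention: the scale is gas-phase electronic energy, from the path's first minimum.

How high, then? The step has a barrier of 48.1 kcal/mol. The blind forecast of 40.0 kcal/mol for the barrier turned out 8.1 kcal/mol too low. Next comes a reaction energy of 7.1 kcal/mol, between the minima at either end, the products staying together as one complex. The path was traced from a single initial conformer.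

Now the transition state, beginning with the carbon-oxygen bond. The breaking bond at C9 shows O5-C9 measuring 1.46 Å at the reactant end of the path and O5-C9 at 2.16 Å in the transition structure. The Wiberg bond orders were computed with GFN2-xTB. The same structure shows O5-C9 with a bond order of 0.23 in the transition structure. The acetate unit shows C2-O6 with a bond order of 1.44 and C2-O5 with a bond order of 1.48, and the ring shows C9-C7 with a bond order of 1.31. H7 stands between C7-H7 with a bond order of 0.55 and O6-H7 with a bond order of 0.26.

Now the lengths around H7, beginning with the carbon that gives it up. The optimised structures have C7-H7 of length 1.09 Å at the reactant end of the path and C7-H7 at 1.23 Å at the saddle point. The guess of 1.33 Å for C7-H7 lay 0.10 Å too long. Then the oxygen that receives H7. The computation shows O6-H7 measuring 0.98 Å at the path's product end and O6-H7 at 1.44 Å at the saddle. The guess of 1.28 Å for O6-H7 turned out 0.16 Å too short. Zero-point energy is left out of the electronic energies, while a hydrogen moves in this step.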